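Start with what sits at the reacting atoms in `CO[c:1]1[cH:5][cH:6]c(=O)o[cH:3]1.C[C:7]#[CH:4]>>CO[C:1]1=[CH:5][C@@H:6]2C(=O)O[C@H:3]1[CH:4]=[C:7]2C`. The step drawn here, read from left to right, is a Diels-Alder reaction of a 2-pyrone with an alkyne.

The pyrone, `CO[c:1]1[cH:5][cH:6]c(=O)o[cH:3]1`, is a six-membered ring of five carbons and one oxygen. C3 bears one hydrogen and is bonded directly to the ring oxygen. Its neighbour C1 carries the methoxy group. C5 bears one hydrogen and no other group. C6 also bears one hydrogen, and it is bonded to the carbonyl carbon of the ring. The reacting atoms of the pyrone are thus a row of four carbons, C3, C1, C5, C6, and the remaining two ring atoms, the ring oxygen and the carbonyl carbon, form the ester unit that links C3 to C6.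

The other molecule is propyne, `[CH:4]#[C:7]C`. C4 is its terminal alkyne carbon and bears one hydrogen. C7 is the internal alkyne carbon and bears the methyl group.

As drawn, the methyl-bearing C7 pairs with C6, the carbon beside the carbonyl, and the hydrogen-bearing C4 pairs with C3, the carbon beside the ring oxygen. Two bonds form between the molecules: C6-C7 forms and C3-C4 forms. No bond breaks. Within the pyrone, C5-C1 rises to a double bond, C6-C5 drops to a single bond and C1-C3 drops to a single bond. The alkyne's C7-C4 drops to a double bond.

The product is `CO[C:1]1=[CH:5][C@@H:6]2C(=O)O[C@H:3]1[CH:4]=[C:7]2C`, a bridged bicycle with an all-carbon six-membered ring that is new. C3 and C6 are its bridgeheads, each still bearing its hydrogen, and three two-atom bridges join them: the ester unit, the methoxy-bearing alkene of C1 and C5, and the methyl-bearing alkene of C7 and C4.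

In this class two molecules meet at the saddle point; level, geometries and harmonic frequencies: B3LYP-D3(BJ)/def2-SVP; ideal gases, 298.15 K, 1 atm each; barriers count from the separated molecules. From electronic to Gibbs free energy a barrier adds three changes: zero-point energy, thermal enthalpy, and entropy times minus the temperature. The barrier goes from 17.9 kcal/mol in electronic energy to 30.4 kcal/mol in free energy: by +12.5 kcal/mol. The entropy term alone comes to +12.1 kcal/mol: at the saddle point two molecules move as one unit, and free motion has turned into vibration. Four in five of 157 counted reactions of the class show a correction from +12.4 kcal/mol to +14.8 kcal/mol, median +13.5 kcal/mol; here it lies inside that range. Adding 13.5 kcal/mol to the electronic barrier of each of these reactions gave the one in free energy to within 1.3 kcal/mol in at least four cases in five: the margin to keep. Here: 31.4 kcal/mol by the sum, 30.4 kcal/mol by the calculation: 1.0 kcal/mol apart, inside the margin.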